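`CC(=O)N[C:1](CCC/[CH:2]=[CH:8]/[CH:4]=[CH2:9])=[CH2:6]`

Notes on this one, for later. C1 carries the acetamido nitrogen and one end of a three-carbon tether, and its double-bond partner C6 is a bare methylene end. C2 carries the other end of that tether. From C2 a conjugated run goes on through C8 and C4 to C9, another methylene end. The step as drawn: `CC(=O)N[C:1](CCC/[CH:2]=[CH:8]/[CH:4]=[CH2:9])=[CH2:6]>>CC(=O)N[C@:1]12CCC[C@H:2]1[CH:8]=[CH:4][CH2:9][CH2:6]2`. Two bonds form, C9-C6 and C2-C1. C4-C8 rises to a double bond, while C9-C4, C8-C2 and C6-C1 each drop to a single bond. The step drawn here, read from left to right, is an intramolecular Diels-Alder reaction.

The forecaster reasoned that the nitrogen lone pair would push electron density toward C6. The forecaster argued that the open end C9 would meet C6 more readily than the tethered C2 would meet C1. It expected C9-C6 to change before C2-C1. The forecaster thought the acetamido group too moderate a donor to open a stepwise route. The tether should hold the two ends in place, so the path should run in one stage. The forecaster argued that an unactivated diene and a weakly polarized dienophile would need considerable distortion of both partners. Bending the tether should add to that cost. The forecaster inferred a barrier figure from these costs. The forecaster pictured a transition state midway in bond formation.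

Now along the path, with the conventions for these notes: energies are given in electronic energy at B3LYP-D3(BJ)/def2-SVP in the gas phase, unless something else is named, and a barrier is counted from the minimum at the reactant end of the path. Also, the bond orders are of Wiberg's kind, in the IAO basis.

The atoms to watch are C9, C6, C2 and C1: at 3% of the stretch of the path in which the bonds change the electronic energy at B3LYP-D3(BJ)/def2-SVP in the gas phase is 10.8 kcal/mol above the minimum at the reactant end of the path, with C9-C6 at 2.63 Å (bond order 0.07), C2-C1 at 2.72 Å (0.04).

Where does the transition state lie? The transition state lies at 43% of the stretch of the path in which the bonds change. The blind forecast that the transition state would be central does not hold: judged by how far the bond changes have come, the transition state is early.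

How high is that saddle point? The calculation gives a barrier in electronic energy above the minimum at the reactant end of the path at B3LYP-D3(BJ)/def2-SVP in the gas phase that comes to 21.2 kcal/mol. Beside it stands a barrier in electronic energy above the minimum at the reactant end of the path at ωB97M-V/def2-TZVP//B3LYP-D3(BJ)/def2-SVP in the gas phase that comes to 26.4 kcal/mol. As for the height, the blind forecast of 25.0 kcal/mol for the barrier in electronic energy above the minimum at the reactant end of the path at B3LYP-D3(BJ)/def2-SVP in the gas phase was 3.8 kcal/mol too high.

Do C9-C6 and C2-C1 change together or one after the other? C9-C6 reaches half of its change at 47% of the stretch of the path in which the bonds change, and C2-C1 reaches half of its change at 57% of that stretch. The blind forecast that C9-C6 would change before C2-C1 along the path has the numbers leaning its way: they put C9-C6 ahead, though not by enough on every measure for a firm call.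

The forecast that the path would run in one stage holds: the path runs in one stage.

The same four atoms once more: at 98% of the stretch of the path in which the bonds change the electronic energy at B3LYP-D3(BJ)/def2-SVP in the gas phase is 18.4 kcal/mol below the minimum at the reactant end of the path, with C9-C6 at 1.57 Å (bond order 0.98), C2-C1 at 1.78 Å (0.87). The point at 98% of that stretch is not the path's end: its energy stands 12.2 kcal/mol above the minimum at the product end of the path. The step has a reaction energy of -30.6 kcal/mol in electronic energy between the minima at the two ends of the path at B3LYP-D3(BJ)/def2-SVP in the gas phase.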